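Groups first. The pentafluorophenyl member, as drawn, is `C[S:6][O:3][C:9](C)(C)[C:7]#[C:8]c1c(F)c(F)c(F)c(F)c1F>>C[S@@:6](=[O:3])[C:8](c1c(F)c(F)c(F)c(F)c1F)=[C:7]=[C:9](C)C`. Reading the left side: S6 carries a methyl and is bonded to O3, O3 is bonded to C9, C9 carries two methyls and is joined to C7, and C7 is triple-bonded to C8, which holds the pentafluorophenyl ring. The other member is `COC([C:8]#[C:7][C:9](C)(C)[O:3][S:6]C)OC`, the same chain with a dimethoxymethyl group on C8. In both members C8-S6 forms and C9-O3 breaks, and the product is an allene with sulfur on C8. The varied group therefore stands on an atom that gains a bond. The reacting atoms form a ring of five atoms at the transition state.

From the structures one would expect C8 to pick up partial negative character as sulfur arrives. The forecaster reasoned that the pentafluorophenyl ring would stay conjugated with C8 and would stabilise that charge. It reasoned that the ring would also polarise the triple bond and, mistakenly, that this would leave C8 more open to the incoming sulfur; an acceptor ring on C8 makes the far carbon, C7, the more electrophilic end. It thought the dimethoxymethyl group would offer C8 no conjugation and a weaker inductive effect. The forecaster concluded that the pentafluorophenyl member would have the lower barrier, and that the substituent would act as a perturbation on C8.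

What follows is electronic energy at ωB97M-V/def2-TZVP on geometries from B3LYP-D3(BJ)/def2-SVP in the gas phase, with each barrier counted from the minimum at the reactant end of the path, wherever nothing else is named. The blind forecast that the pentafluorophenyl member would have the lower barrier does not hold: the barrier in electronic energy above the minimum at the reactant end of the path at ωB97M-V/def2-TZVP//B3LYP-D3(BJ)/def2-SVP in the gas phase for the dimethoxymethyl member, 17.8 kcal/mol, is lower than that for the pentafluorophenyl member, 23.1 kcal/mol. On the size of the difference, the blind forecast of 2.0 kcal/mol for the gap by which the pentafluorophenyl member would lie below the other, both barriers taken in electronic energy above the minimum at the reactant end of the path at ωB97M-V/def2-TZVP//B3LYP-D3(BJ)/def2-SVP in the gas phase, came out 7.3 kcal/mol too large. Member against member, the barrier in electronic energy above the minimum at the reactant end of the path at ωB97M-V/def2-TZVP//B3LYP-D3(BJ)/def2-SVP in the gas phase of the dimethoxymethyl member lies 5.3 kcal/mol below that of the pentafluorophenyl member.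

Now each transition state, bond by bond. By bond order is meant the Wiberg bond order in the IAO basis, by charge the IAO charge, at B3LYP-D3(BJ)/def2-SVP. The transition state is central in both members. C8 carries the change, and the bond to ask about next is C8-S6. C8-S6 at the transition state of the pentafluorophenyl member, 2.43 Å, is longer than that bond at the transition state of the dimethoxymethyl member, 2.19 Å. Then the bond at the far end of the ring: C9-O3 at the transition state of the dimethoxymethyl member, 1.75 Å, is shorter than that bond at the transition state of the pentafluorophenyl member, 1.92 Å. Within one member, at the transition state of the dimethoxymethyl member, C9-O3 is less advanced than C8-S6.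

Charges on the ring atoms are worth keeping side by side. At the two carbons, the charge on C8 at the transition state of the dimethoxymethyl member, -0.13 e, is more negative than that at the transition state of the pentafluorophenyl member, -0.09 e, and the charge on C9 at the transition state of the dimethoxymethyl member, 0.20 e, is more positive than that at the transition state of the pentafluorophenyl member, 0.16 e. At sulfur and oxygen, the charge on S6 at the transition state of the pentafluorophenyl member, 0.66 e, is more negative than that at the transition state of the dimethoxymethyl member, 0.70 e, and the charge on O3 at the transition state of the dimethoxymethyl member, -0.64 e, is more positive than that at the transition state of the pentafluorophenyl member, -0.67 e.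

For where the step ends, the reaction energy in electronic energy between the minima at the two ends of the path at ωB97M-V/def2-TZVP//B3LYP-D3(BJ)/def2-SVP in the gas phase for the pentafluorophenyl member, 0.5 kcal/mol, is higher than that for the dimethoxymethyl member, -3.1 kcal/mol. A second look at the barriers, for my own reference: the pentafluorophenyl member shows a barrier of 19.7 kcal/mol in electronic energy above the minimum at the reactant end of the path at B3LYP-D3(BJ)/def2-SVP in the gas phase for the pentafluorophenyl member. The dimethoxymethyl member shows a barrier of 17.4 kcal/mol in electronic energy above the minimum at the reactant end of the path at B3LYP-D3(BJ)/def2-SVP in the gas phase for the dimethoxymethyl member.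

Does the barrier go along with the C8-S6 distance at the transition state in this pair?

In this pair the lower barrier in electronic energy above the minimum at the reactant end of the path at ωB97M-V/def2-TZVP//B3LYP-D3(BJ)/def2-SVP in the gas phase goes with the shorter C8-S6 distance at the transition state.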